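`CC(=O)[CH:6]=[N+:3]=[N-:5].CC(C)(C)OC[C:7]#[CH:8]`

The ring of reacting atoms at the saddle point of this step has five members: C6, N3, N5, C8 and C7. The step as drawn is `CC(=O)[CH:6]=[N+:3]=[N-:5].CC(C)(C)OC[C:7]#[CH:8]>>CC(=O)[C@H:6]1[N:3]=[N:5][CH:8]=[C:7]1COC(C)(C)C`. As drawn, from left to right, this step is a 1,3-dipolar cycloaddition of a diazo compound to an alkyne.

In `CC(=O)[CH:6]=[N+:3]=[N-:5]`, C6 carries a hydrogen and the carbonyl group and is bonded to N3; N3 bears the formal positive charge and N5, the terminal atom, the formal negative charge. In `CC(C)(C)OC[C:7]#[CH:8]`, C7 and C8 share the triple bond; C8 is the terminal carbon with its hydrogen, and C7 carries the methylene group of the tert-butyl ether. Two bonds form, C6-C7 and N5-C8, and they close the five-membered ring of `CC(=O)[C@H:6]1[N:3]=[N:5][CH:8]=[C:7]1COC(C)(C)C`. C6-N3 drops to a single bond. C7-C8, a triple bond in the alkyne, is a double bond in the product. At the saddle point the carbonyl group on C6 is s-trans, with its oxygen on the side of its bond to C6 away from the double bond C6-N3.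

The saddle point and the minima on both sides were optimised at B3LYP-D3(BJ)/def2-SVP in the gas phase, and each of the five other levels is a single point on those geometries. What does each of these levels do to the barrier? How high is the barrier at each level? What reaction energy does each level give?

Unless something else is named, barriers are counted from the separated molecules and given in electronic energy, in the gas phase, at B3LYP-D3(BJ)/def2-SVP. The shifts come in the order of the names, one basis set after the other within each functional. For the first of the five levels, in electronic energy in the gas phase, the change from B3LYP-D3(BJ)/def2-SVP to M06-2X/6-311+G(d,p)//B3LYP-D3(BJ)/def2-SVP raises the barrier, counted from the separated molecules, by 4.5 kcal/mol. For the second, in electronic energy in the gas phase, the change from B3LYP-D3(BJ)/def2-SVP to M06-2X/def2-TZVP//B3LYP-D3(BJ)/def2-SVP raises the barrier, counted from the separated molecules, by 6.7 kcal/mol. For the third, in electronic energy in the gas phase, the change from B3LYP-D3(BJ)/def2-SVP to ωB97M-V/def2-TZVP//B3LYP-D3(BJ)/def2-SVP raises the barrier, counted from the separated molecules, by 4.6 kcal/mol. For the fourth, in electronic energy in the gas phase, the change from B3LYP-D3(BJ)/def2-SVP to ωB97X-D/6-311+G(d,p)//B3LYP-D3(BJ)/def2-SVP raises the barrier, counted from the separated molecules, by 5.1 kcal/mol. For the fifth, in electronic energy in the gas phase, the change from B3LYP-D3(BJ)/def2-SVP to ωB97X-D/def2-TZVP//B3LYP-D3(BJ)/def2-SVP raises the barrier, counted from the separated molecules, by 7.1 kcal/mol.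

That leaves the barriers themselves: with the saddle point and the minima on both sides kept as optimised at B3LYP-D3(BJ)/def2-SVP, the barrier in electronic energy above the separated molecules in the gas phase comes to 11.8 kcal/mol at B3LYP-D3(BJ)/def2-SVP, 16.3 kcal/mol at M06-2X/6-311+G(d,p), 18.5 kcal/mol at M06-2X/def2-TZVP, 16.4 kcal/mol at ωB97M-V/def2-TZVP, 16.9 kcal/mol at ωB97X-D/6-311+G(d,p) and 18.9 kcal/mol at ωB97X-D/def2-TZVP.

Now the reaction energies, in the same order of levels. The geometry's own level gives a -51.0 kcal/mol reaction energy at B3LYP-D3(BJ)/def2-SVP in the gas phase, in electronic energy, between the separate, relaxed molecules of the two sides. Next come a -49.9 kcal/mol reaction energy at M06-2X/6-311+G(d,p)//B3LYP-D3(BJ)/def2-SVP in the gas phase, in electronic energy, between the separate, relaxed molecules of the two sides and a -46.9 kcal/mol reaction energy at M06-2X/def2-TZVP//B3LYP-D3(BJ)/def2-SVP in the gas phase, in electronic energy, between the separate, relaxed molecules of the two sides. Then come a -52.6 kcal/mol reaction energy at ωB97M-V/def2-TZVP//B3LYP-D3(BJ)/def2-SVP in the gas phase, in electronic energy, between the separate, relaxed molecules of the two sides and a -52.8 kcal/mol reaction energy at ωB97X-D/6-311+G(d,p)//B3LYP-D3(BJ)/def2-SVP in the gas phase, in electronic energy, between the separate, relaxed molecules of the two sides. The sequence closes with a -50.5 kcal/mol reaction energy at ωB97X-D/def2-TZVP//B3LYP-D3(BJ)/def2-SVP in the gas phase, in electronic energy, between the separate, relaxed molecules of the two sides.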